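Student: How high is the barrier in `[CH:4]#[N+:5][CH2-:6].C1CC([CH:7]=[CH2:1])C1>>C1CC([C@H:7]2[CH:4]=[N:5][CH2:6][CH2:1]2)C1`, and what does its transition state look like?

Tutor: The forecaster's first thought on seeing these structures was that the negatively charged methylene carbon C6 should reach for the unsubstituted alkene carbon C1. Before we go further with that thought, let us read the drawing together.

As drawn, from left to right, this step is a 1,3-dipolar cycloaddition of a nitrile ylide to an alkene.

Partner A is `[CH:4]#[N+:5][CH2-:6]`, which bears C4, N5 and C6, and partner B is `[CH2:1]=[CH:7]C1CCC1`, which bears C1 and C7. In partner A, C4 carries one hydrogen and a triple bond to N5, and N5 is joined to the methylene carbon C6. N5 bears a formal positive charge and C6 a formal negative charge. In partner B, C7 carries the cyclobutane ring and is double-bonded to the terminal carbon C1. Two bonds form in this step, C4-C7 and C6-C1. The product has a five-membered ring that holds a carbon-nitrogen double bond, with the cyclobutane ring still attached to it.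

Now back to the forecaster's reasoning. It reasoned that C4 was the weaker nucleophile of the two ends of the ylide, which is probably mistaken, since in a nitrile ylide that carbon is usually the more nucleophilic end. It expected the cyclobutane ring on C7 to hold C4 back. So the C6-C1 distance should be the shorter of the two at the transition state, and the C4-C7 distance should be the longer.

The forecaster pictured the ylide pushing electrons into the empty orbital of the alkene. It assumed that the alkene carried no acceptor group to make that easier, and that the cyclobutane ring would add no electronic help. It reasoned that these points should fix the climb above the weakly bound complex of the two partners.

The forecaster argued that trading a triple bond and a double bond for new single bonds and a ring should release a great deal of energy. It concluded that the transition state should look like the reactants and be early.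

Now to the calculation, one question at a time. The saddle point between the two ends carries a single imaginary frequency of 386i cm-1. The path has a single stage.

Take the bond at the methylene end: the optimised structure has C6-C1 at 2.44 Å at the transition state. The forecast of 2.25 Å for C6-C1 came out 0.19 Å too short.

Across the forming ring, the same structure shows C4-C7 at 2.43 Å. The forecast of 2.60 Å for C4-C7 came out 0.17 Å too long.

Side by side, C4-C7 at the transition state, 2.43 Å, and C6-C1, 2.44 Å, are about the same. For scale, the path finishes with C4-C7 at 1.52 Å at the product end of the path and C6-C1 at 1.55 Å.

Next we need a second measure of the two bonds. The charges are IAO charges and the bond orders are of Wiberg's kind, in the IAO basis, at B3LYP-D3(BJ)/def2-SVP. With that in hand, the bond order of C4-C7 at the transition state, 0.24, and that of C6-C1, 0.26, are about the same. On the scale from reactant to product, C4-C7 has made 24% of its change in bond order at the transition state, and C6-C1 has made 26% of its change in bond order. The two forming bonds have made 25% of their change in bond order on average. Their timing can be read from a synchronicity of 0.97 at the transition state, and along the path C6-C1 and C4-C7 change together. The motion at the saddle point involves both forming bonds: C4-C7 makes up 45% of the stretching of the two forming bonds in the imaginary mode, and C6-C1 makes up 55% of the stretching of the two forming bonds in the imaginary mode.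

The blind forecast that the transition state would be early holds: this is an early transition state.

The bonds already drawn between the reacting atoms carry numbers as well. In partner B, the alkene bond shows a C7-C1 bond order of 1.68 at the transition state, and in partner A, the nitrogen-carbon bond to the methylene end shows an N5-C6 bond order of 1.45.

How much charge crosses between the partners? Partner A has given up 0.07 e of charge at the transition state, and partner B has taken up 0.07 e of charge at the transition state. Turn now to the frontier orbitals of the free partners: the gap from the HOMO of partner A to the LUMO of partner B at B3LYP-D3(BJ)/def2-SVP, 6.0 eV, is smaller than the gap from the HOMO of partner B to the LUMO of partner A at B3LYP-D3(BJ)/def2-SVP, 6.5 eV.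

What remains is energy, which is where your question started. Unless the sentence names something else, read every energy as electronic energy at PBE0-D3(BJ)/def2-TZVP on geometries from B3LYP-D3(BJ)/def2-SVP in the gas phase and every barrier as measured from the complex of the two partners.

One cost is reshaping the partners: the electronic distortion energy of partner B at B3LYP-D3(BJ)/def2-SVP in the gas phase, 4.2 kcal/mol, is smaller than that of partner A, 11.3 kcal/mol. Set against that cost stands an electronic interaction energy of -11.0 kcal/mol between the two distorted partners at the transition state at B3LYP-D3(BJ)/def2-SVP in the gas phase. Over the whole step, the calculation arrives at a -74.2 kcal/mol reaction energy at PBE0-D3(BJ)/def2-TZVP//B3LYP-D3(BJ)/def2-SVP in the gas phase, in electronic energy, between the minima at the two ends of the path.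

Now the height you asked about. One set of structures, the saddle point and the minima on both sides as optimised at B3LYP-D3(BJ)/def2-SVP, gives a barrier in electronic energy above the complex of the two partners in the gas phase of 8.5 kcal/mol at B3LYP-D3(BJ)/def2-SVP, 10.8 kcal/mol at B3LYP/6-31G(d), 9.2 kcal/mol at B3LYP-D3(BJ)/def2-TZVP, 11.3 kcal/mol at ωB97X-D/def2-TZVP and 7.6 kcal/mol at PBE0-D3(BJ)/def2-TZVP.

The blind forecast of 10.0 kcal/mol for the barrier in electronic energy above the complex of the two partners at PBE0-D3(BJ)/def2-TZVP//B3LYP-D3(BJ)/def2-SVP in the gas phase came out 2.4 kcal/mol too high.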